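As drawn, the two reactions share everything but one group. In `[CH2:7]=[CH:4][CH:3]=[O:5].C1C[CH:6]=[CH:8]1>>C1C[C@@H:6]2[O:5][CH:3]=[CH:4][CH2:7][C@H:8]12` the chain of the enone runs from C7 through C4 and C3 to O5, and the partner `[CH:6]1=[CH:8]CC1` offers its double bond between C6 and C8. The new bonds are C7-C8 and O5-C6, and with them a ring of six atoms closes beside the four-membered ring that is already there. In the formyl member C3 carries a hydrogen atom. In the trifluoroacetyl member, `[CH2:7]=[CH:4][C:3](=[O:5])C(F)(F)F`, a trifluoromethyl group stands in its place. C3 itself is given no new bond, but it is joined directly to O5, one of the two ends of the chain that are.

The forecaster reasoned that the enone would be the component that takes up electron density. It reasoned that the barrier should depend on how low the empty orbital of the enone lies. The three fluorine atoms were expected to pull density away from C3 and to bring that orbital down, so that C7 and O5 should both become more electrophilic. The forecaster expected the trifluoroacetyl member to have the lower barrier. It also guessed a size for the gap between the two barriers.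

On conventions, barriers are counted from the separated molecules; unless something else is named they are given in electronic energy, in the gas phase, at ωB97M-V/def2-TZVP//B3LYP-D3(BJ)/def2-SVP. Each member's transition state is the exo one; the endo paths are not compared here. The blind forecast that the trifluoroacetyl member would have the lower barrier holds: the barrier in electronic energy above the separated molecules at ωB97M-V/def2-TZVP//B3LYP-D3(BJ)/def2-SVP in the gas phase for the trifluoroacetyl member, 16.5 kcal/mol, is lower than that for the formyl member, 21.4 kcal/mol. As to the size of the difference, the blind forecast of 4.0 kcal/mol for the gap by which the trifluoroacetyl member would lie below the other, both barriers taken in electronic energy above the separated molecules at ωB97M-V/def2-TZVP//B3LYP-D3(BJ)/def2-SVP in the gas phase, came out 0.9 kcal/mol too small, which counts as a hit. In the calculation, the barrier in electronic energy above the separated molecules at ωB97M-V/def2-TZVP//B3LYP-D3(BJ)/def2-SVP in the gas phase of the trifluoroacetyl member lies 4.9 kcal/mol below that of the formyl member.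

The transition states of the two members come next, and here by bond order is meant the Wiberg bond order in the IAO basis, at B3LYP-D3(BJ)/def2-SVP. The carbon end of the chain is taken up at the start: C7-C8 at the transition state of the formyl member, 2.06 Å, is shorter than that bond at the transition state of the trifluoroacetyl member, 2.10 Å. Within each member the two new bonds can be set against one another: at the transition state of the formyl member, C7-C8 is further along than O5-C6, and C7-C8 is further along than O5-C6 at the transition state of the trifluoroacetyl member. For the oxygen end and for the progress of both bonds, the two members are about the same in the O5-C6 distance, the share of its change in bond order that C7-C8 has made and the share of its change in bond order that O5-C6 has made, all at the transition state. On the position along the path, the transition state is early in both members. Where the step ends is the next point: the reaction energy in electronic energy between the separate, relaxed molecules of the two sides at ωB97M-V/def2-TZVP//B3LYP-D3(BJ)/def2-SVP in the gas phase for the trifluoroacetyl member, -39.5 kcal/mol, is lower than that for the formyl member, -36.0 kcal/mol. At the level of the geometries themselves, the barrier in electronic energy above the separated molecules at B3LYP-D3(BJ)/def2-SVP in the gas phase for the trifluoroacetyl member, 9.9 kcal/mol, is lower than that for the formyl member, 14.7 kcal/mol.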